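Start at the reactant end, with every bond as drawn. The molecule is `C=COCC(=C)C(=O)NC`, and with labels on the reacting atoms it is `CNC(=O)[C:5]([CH2:6][O:9][CH:7]=[CH2:4])=[CH2:1]`. What does the drawing say? C1 is a terminal methylene carbon, doubly bonded to C5. C5 also carries the methylamide group and the methylene carbon C6. C6 is singly bonded to O9, O9 to C7, and C7 is doubly bonded to the terminal carbon C4. The product is `CNC(=O)[C:5](=[CH2:6])[CH2:1][CH2:4][CH:7]=[O:9]`.

Compare the two drawings bond by bond. C4-C1 forms. O9-C6 breaks. C7-O9 rises to a double bond, and so an aldehyde appears. C6-C5 rises to a double bond. C4-C7 drops to a single bond, and C5-C1 drops to a single bond. The reacting atoms C1, C5, C6, O9, C7 and C4 form a ring of six atoms at the transition state, and its shape in the calculation is a chair.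

A drawing gives the bookkeeping and nothing else. What remains open? How long are the two sigma bonds at a given place on the way? Where does the transition state lie? Do the bonds change in one stage or in several? How high is the climb?

Two conventions are needed to read any answer. For energies, the level is B3LYP-D3(BJ)/def2-SVP in the gas phase and the energies are given in electronic energy, unless something else is named; a barrier is counted from the minimum at the reactant end of the path. For the state of a bond, the bond orders are of Wiberg's kind, in the IAO basis.

Now move along the path and look at the carbon-oxygen bond that has to go and at the gap between the two terminal carbons. The calculation finds that 26% into the stretch of the path in which the bonds change, the electronic energy at B3LYP-D3(BJ)/def2-SVP in the gas phase stands at 22.6 kcal/mol above the minimum at the reactant end of the path; C4-C1 is 2.51 Å long (bond order 0.16), O9-C6 is 1.75 Å long (0.64).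

Where is the top from here? In the computed path, the transition state lies at 41% of the stretch of the path in which the bonds change. As for its character, judged by how far the bond changes have come, the transition state is central.

Which of the two sigma bonds has come further at that place? The bond orders say that at the transition state, C4-C1 is less advanced than O9-C6. Each bond also has its own midpoint: O9-C6 is half changed at 39% of the stretch of the path in which the bonds change, and C4-C1 is half changed at 55% of that stretch. Is there a pause anywhere between these changes? According to the computed profile, along the path the bonds change in one stage.

How high is the top? The path's own level yields a 25.5 kcal/mol barrier in electronic energy above the minimum at the reactant end of the path at B3LYP-D3(BJ)/def2-SVP in the gas phase. Does a second functional on the same geometries give the same figure? That single-point treatment yields a 30.2 kcal/mol barrier in electronic energy above the minimum at the reactant end of the path at ωB97M-V/def2-TZVP//B3LYP-D3(BJ)/def2-SVP in the gas phase.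

What is left to check is the product end, where the thing to look at is the new carbon-carbon link and the distance between the separated oxygen and carbon. There, 98% into the stretch of the path in which the bonds change, the electronic energy at B3LYP-D3(BJ)/def2-SVP in the gas phase stands at 4.1 kcal/mol below the minimum at the reactant end of the path; C4-C1 is 1.66 Å long (bond order 0.90), O9-C6 is 2.41 Å long (0.04).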